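Of the atoms that react in `C[Si](C)(C)C[C:5]1=[CH:8][CH2:7][N:1]=[N:2][C@@H:4]1C>>C[Si](C)(C)C/[C:5](=[CH:4]\C)[CH:8]=[CH2:7].[N:2]#[N:1]`, C4 carries a methyl group and one hydrogen and is a stereocentre as drawn, C5 carries a trimethylsilylmethyl group, C8 carries one hydrogen, and C7 is a methylene carbon with two hydrogens. As drawn, from left to right, this step is a retro-Diels-Alder loss of dinitrogen from a 3,6-dihydropyridazine to a diene.

The reactant, `C[C@H:4]1[N:2]=[N:1][CH2:7][CH:8]=[C:5]1C[Si](C)(C)C`, is a six-membered ring of four carbons and two nitrogens. Going round the ring, C4 is bonded to N2, N2 is doubly bonded to N1, N1 is bonded to C7, C7 is bonded to C8, C8 is doubly bonded to C5, and C5 closes the ring to C4. The silicon atom stands outside the ring, bonded to three methyl groups and to the methylene carbon that links it to C5.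

Two bonds break: C4-N2 and C7-N1. Each is a single bond between a ring carbon and a ring nitrogen. Their loss frees N1 and N2 as dinitrogen, `[N:2]#[N:1]`, and N1-N2 rises to a triple bond. C4-C5 rises to a double bond, C8-C7 rises to a double bond, and C5-C8 drops to a single bond. The step joins no pair of atoms that is unbonded in the reactant.

The ring is gone in the diene `[CH2:7]=[CH:8]/[C:5](=[CH:4]/C)C[Si](C)(C)C`. C7 is now a terminal methylene, and the stereocentre at C4 has given way to a double bond, drawn with the methyl group of C4 on the same side as the trimethylsilylmethyl group of C5.

Both barriers are electronic energies in the gas phase, counted from the reactant at its lowest located minimum, on geometries from B3LYP-D3(BJ)/def2-SVP. Between B3LYP/def2-SVP and B3LYP-D3(BJ)/def2-SVP this step's barrier moves by -0.9 kcal/mol: from 9.8 kcal/mol to 8.9 kcal/mol. Over 326 steps of the class, computed alike, that change has a median of -0.2 kcal/mol; its middle eight tenths run from -0.8 kcal/mol to +0.4 kcal/mol: this step lies under the lower end of that span. A small median move, -0.2 kcal/mol: on a next step of this class computed alike allow for 0.6 kcal/mol around the barrier at B3LYP/def2-SVP with the median added: so near the sum came to the barrier at B3LYP-D3(BJ)/def2-SVP in eight of ten or more of these steps. Tried on this step: 9.6 kcal/mol expected, 8.9 kcal/mol found at B3LYP-D3(BJ)/def2-SVP: off by 0.7 kcal/mol, outside the allowance.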